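The bonds that have to be made, and those that have to give up bond order, go by the atom labels of this scheme: `N#CC[N:2]=[N+:4]=[N-:5].CC[C:3](C)=[CH2:8]>>CC[C@:3]1(C)[N:5]=[N:4][N:2](CC#N)[CH2:8]1`. As drawn, from left to right, this step is a 1,3-dipolar cycloaddition of an azide to an alkene.

Two bonds have to be made: N2-C8 and N5-C3. Each joins an atom of the azide to an atom of the alkene. On the other side of the ledger, N2-N4 drops to a single bond and C8-C3 drops to a single bond. The bond N4-N5 is drawn double in the azide and double in the product. Nothing leaves: every atom of the two starting molecules ends up in the one product.

Now the pieces on the bench. The azide `N#CC[N:2]=[N+:4]=[N-:5]` has its three nitrogens in a chain, N2, N4, N5, with a formal plus charge on N4 and a formal minus charge on N5. N2 carries a cyanomethyl group, that is, a methylene carbon holding a cyano group. The cyano group has no bond on the list of changes in this step.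

The alkene `[CH2:8]=[C:3](C)CC` has two different ends. C8 is a bare methylene end with two hydrogens. C3 has no hydrogen and carries a methyl group and an ethyl group.

The pairing as drawn is this: N2, the nitrogen with the cyanomethyl group, goes to the methylene end C8, and N5, the end nitrogen with no substituent, goes to C3, the carbon with the two alkyl groups.

The product `CC[C@@:3]1(C)[CH2:8][N:2](CC#N)[N:4]=[N:5]1` is a ring of five atoms, running C3, N5, N4, N2, C8 and back to C3, with no formal charges left. N4 and N5 are the double-bonded pair in that ring. N2 has three neighbours: N4, C8 and the methylene carbon of the cyanomethyl group. C8 is a ring methylene between N2 and C3. C3 now holds N5, C8, the methyl group and the ethyl group, and it is drawn as a stereocentre with one configuration.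

At the saddle point the reacting atoms N2, N4, N5, C3 and C8 form a ring of five atoms. The question for the path between its two ends is what share of each new bond exists at that saddle point.

Energies are electronic, at B3LYP-D3(BJ)/def2-SVP in the gas phase, counted from the complex of the two partners; how far a bond has come means the share made of its change in Wiberg bond order between the path's two ends. This step's barrier is 18.4 kcal/mol and its reaction energy -26.6 kcal/mol. The saddle point in numbers: N2-C8 2.19 Å (bond order 0.31) and N5-C3 2.18 Å (bond order 0.32). 33%: so far, on the mean, the two forming bonds have come at the saddle point; over 434 steps of the class, computed alike, the median is 35%, and the middle eight tenths run from 26% to 39%: this step lies inside that span. Of these steps the half with a reaction energy of -21.0 kcal/mol or under has its saddle points at a median of 34%, the other half at 37%: in this class the bonds have come less far at the saddle points of the more downhill steps; this step is of the more downhill half. Three classes computed alike, in the order of their median reaction energies, each with that median and with the median of how far the bonds have come at its saddle points: a 1,3-dipolar cycloaddition of an azomethine ylide to an alkyne, 123 steps: -67.2 kcal/mol, 21%; this step's class, 434 steps: -21.0 kcal/mol, 35%; a loss of carbon monoxide from a furan-2,3-dione to an alpha-oxoketene, 158 steps: +18.8 kcal/mol, 69%. Within 9 points of the median of this step's class: there lie eight of ten or more of its steps, and so much a next step of the class has to allow for; less far the more downhill that next step is.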